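The reactant `CC1=C(N)C(=O)CO1` is a five-membered ring made up of one oxygen and four carbons. Reading round it with the labels of `C[C:5]1=[C:4](N)[C:6](=O)C[O:8]1`: O8 is bonded to C5, which carries a methyl group; C5 is joined by a double bond to C4, which carries an amino group; C4 is bonded to C6, the carbonyl carbon; and an unlabelled methylene links C6 to O8. The products are `O=[C:6]1C[O:8]1`, a three-membered ring that keeps the carbonyl group, the methylene and O8, and `C[C:5]#[C:4]N`, in which C5 and C4 share a triple bond with the methyl and amino groups at its ends. Two ring bonds break, C5-O8 and C6-C4. One bond, C6-O8, forms. The reacting atoms C4, C5, C6 and O8 make up a ring of four atoms at the transition state.

From the structures alone, the forecaster reasoned that both fragments are demanding and that the reaction should therefore cost a great deal of energy. It thought that the barrier should stand above that of ordinary ring openings. The forecaster mistook the enol ether bond for the weakest link of the ring (it is in fact stronger than the bond from O8 to the methylene), so C5-O8 was expected to stretch first. The freed oxygen would then close onto the carbonyl carbon, and C6-C4 would give way at the end. The forecaster inferred that such a costly reaction should have a late transition state. It pictured a path in two stages, with the carbon-oxygen changes expected in one and the carbon-carbon cleavage expected in the other.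

The path can now be followed from the reactant end. A word on conventions belongs here: what follows is electronic energy at B3LYP-D3(BJ)/def2-SVP in the gas phase wherever nothing else is named, with each barrier counted from the minimum at the reactant end of the path, and the bond orders are of Wiberg's kind, in the IAO basis.

The place to look in the middle of the stretch is the enol ether bond, with the other two changing bonds beside it for reference. In the calculation, 50% into the stretch of the path in which the bonds change, the electronic energy at B3LYP-D3(BJ)/def2-SVP in the gas phase stands at 82.6 kcal/mol above the minimum at the reactant end of the path; C6-O8 is 1.97 Å long (bond order 0.21), C6-C4 is 1.55 Å long (0.82), C5-O8 is 2.09 Å long (0.51). On the sequence of the two breaking bonds, the blind forecast that C5-O8 would change before C6-C4 along the path holds: along the path C6-C4 lags behind C5-O8. For the new bond the corresponding statement is that along the path C6-O8 lags behind C5-O8.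

What remains to be examined is the top of the profile, where attention passes to the bonds at the carbonyl carbon C6. Its location is fixed by the finding that the transition state lies at 74% of the stretch of the path in which the bonds change. Just past it, 75% into the stretch of the path in which the bonds change, the electronic energy at B3LYP-D3(BJ)/def2-SVP in the gas phase stands at 103.8 kcal/mol above the minimum at the reactant end of the path; C6-O8 is 1.57 Å long (bond order 0.66), C6-C4 is 1.71 Å long (0.58), C5-O8 is 2.40 Å long (0.07). As to position, the blind forecast that the transition state would be late holds: judged by how far the bond changes have come, the transition state is late. The forecast that the path would run in two stages does not hold: the path has a single stage.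

How high is the climb? The path's own level yields a barrier in electronic energy above the minimum at the reactant end of the path at B3LYP-D3(BJ)/def2-SVP in the gas phase that comes to 103.9 kcal/mol. A single-point energy on the same geometry gives a barrier in electronic energy above the minimum at the reactant end of the path at ωB97M-V/def2-TZVP//B3LYP-D3(BJ)/def2-SVP in the gas phase that comes to 104.8 kcal/mol. Concerning the height, the blind forecast of 62.0 kcal/mol for the barrier in electronic energy above the minimum at the reactant end of the path at B3LYP-D3(BJ)/def2-SVP in the gas phase was 41.9 kcal/mol too low.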